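How far along its path does the saddle point of this step lie, and where does that stand among the steps of its class?

At the reactant end of the path, before any bond has started to change, the two molecules are those on the left of `COC(=O)C[N+:2](=[CH2:4])[O-:1].C[C:7]#[C:6]Br>>COC(=O)C[N:2]1[CH2:4][C:7](C)=[C:6](Br)[O:1]1`. The step drawn here, read from left to right, is a 1,3-dipolar cycloaddition of a nitrone to an alkyne.

The nitrone `COC(=O)C[N+:2](=[CH2:4])[O-:1]` holds a double bond between N2 and C4, with a formal positive charge on N2 and a formal negative charge on O1, which is joined to N2 by a single bond. C4 is a methylene end: it carries two hydrogens, and N2 is its one other neighbour. N2 carries a third substituent, a methylene group that leads on to the carbonyl carbon of a methyl ester, and this ester group stands one atom away from the nitrogen. O1 has N2 as its sole neighbour.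

The alkyne `C[C:7]#[C:6]Br` holds a triple bond between C7 and C6. C7 bears a methyl group, C6 bears a bromine atom, and neither of these two carbons carries hydrogen.

Two bonds form. C4-C7 is a new bond, joining the methylene end of the nitrone to the alkyne carbon that bears the methyl group. O1-C6 is the other new bond, joining the oxygen to the alkyne carbon that bears the bromine. At the saddle point the reacting atoms form a ring of five atoms: O1, N2, C4, C7 and C6.

Of the bonds already present, C4-N2 drops to a single bond, and C7-C6 drops from a triple bond to a double bond. N2-O1 is drawn as a single bond on both sides. No bond breaks as drawn.

The product is `COC(=O)C[N:2]1[CH2:4][C:7](C)=[C:6](Br)[O:1]1`. Its N2 has lost the formal charge and holds three single bonds, to C4, to O1 and to the methylene group of the ester side chain. C7 keeps its methyl group and C6 keeps its bromine, and these two carbons share the double bond. The carbon-bromine bond and the bonds of the ester group stand outside the list of bonds that change.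

A bond's progress is the share made of its change in Wiberg bond order from end to end of the path; the energies, electronic, in the gas phase, at B3LYP-D3(BJ)/def2-SVP, count from the complex of the two partners. The step has a barrier of 13.8 kcal/mol and a reaction energy of -48.9 kcal/mol. The saddle point in numbers: C4-C7 2.26 Å (bond order 0.30) and O1-C6 2.16 Å (bond order 0.27). 28%: so far, on the mean, the two forming bonds have come at the saddle point; over 223 steps of the class, computed alike, the median is 31%, and the middle eight tenths run from 28% to 33%: this step lies at the lower edge of that span, within a point of its end. Cut in two at their median reaction energy, -43.3 kcal/mol, these steps part so: the more downhill half has its saddle points at a median of 29%, the other half at 32%: in this class the bonds have come less far at the saddle points of the more downhill steps; this step is of the more downhill half. Three classes, computed alike and ordered by their median reaction energies, each with that median and, behind it, the median of how far the bonds have come at its saddle points: this step's class, 223 steps: -43.3 kcal/mol, 31%; a four-electron ring opening of a 2H-oxete, 209 steps: -27.6 kcal/mol, 48%; a cheletropic loss of carbon monoxide from a cyclic ketone to a diene, 333 steps: +28.4 kcal/mol, 58%. Within 3 points of the median of this step's class: there lie eight of ten or more of its steps, and so much a next step of the class has to allow for; less far the more downhill that next step is.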